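`CC[S@@:4]([CH2:3][CH:6]=[CH2:9])=[O:1]>>CC[S:4][O:1][CH2:9][CH:6]=[CH2:3]`

`c1ccc(C[S@@:4]([CH2:3][CH:6]=[CH2:9])=[O:1])cc1>>c1ccc(C[S:4][O:1][CH2:9][CH:6]=[CH2:3])cc1`

The two reactions drawn here belong to one class: read from left to right, each is a [2,3]-sigmatropic rearrangement of an allylic sulfoxide or selenoxide (the Mislow-Evans type).

The single change between the two structures lies on sulfur: the ethyl member carries an ethyl group on S4, and the benzyl member carries a benzyl group there. Each reactant is an allyl sulfoxide. In both, S4 bears O1, the varied group and an allyl chain, in which the methylene carbon C3 is bonded to S4, and C6 is double-bonded to the terminal carbon C9. The changes at the reacting atoms are the same for both members. C9-O1 forms and C3-S4 breaks. In the same step, C6-C3 rises to a double bond, C9-C6 drops to a single bond, and S4-O1 drops to a single bond. At the transition state, the reacting atoms S4, O1, C9, C6 and C3 form a ring of five atoms. The varied group is bonded directly to S4, a reacting atom that loses its bond to C3. It is attached through its own methylene carbon, and the phenyl ring of the benzyl member stands on that carbon, bonded to no reacting atom. Each product is an allyl sulfenate ester: S4 keeps the varied group and is singly bonded to O1, O1 is bonded to C9, and C3 is now the terminal alkene carbon.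

At 1.0 kcal/mol or less a gap counts as too close to call; one set of geometries, from the gas phase, serves both media; both members' barriers are counted from the reactant at its lowest located minimum; every barrier below is an electronic energy at B3LYP-D3(BJ)/def2-SVP.

In the gas phase the calculation gives 13.6 kcal/mol for the ethyl member and 15.0 kcal/mol for the benzyl member; the gap is 1.4 kcal/mol, and the lower barrier is the ethyl member's.

The barriers in a conductor-like polarizable continuum model of toluene are 15.3 kcal/mol for the ethyl member and 16.2 kcal/mol for the benzyl member; with 0.9 kcal/mol between the two, the barriers are too close to call.

The change from the gas phase to the conductor-like model of toluene moves the ethyl member's barrier by +1.7 kcal/mol and the benzyl member's by +1.2 kcal/mol; taken as the benzyl member's barrier less the ethyl member's, the gap is +1.4 kcal/mol in the gas phase and +0.9 kcal/mol in the conductor-like model of toluene, a move of 0.5 kcal/mol.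

With 156 pairs of 125 reactions of this class counted, the same change of medium moves a barrier by 1.5 kcal/mol in the median and a pair's gap by 0.2 kcal/mol, sizes without sign; eight of ten gaps move by 0.6 kcal/mol or less; where the gap is called in the gas phase, in 86 pairs, the order holds in the conductor-like model of toluene in 77, turns in none and is too close to call in 9; the count takes in this pair too.

Should a further pair of this class come up, the gap in the conductor-like model of toluene is usually found within 0.6 kcal/mol of the gap in the gas phase; a single barrier is another matter: its median move, 1.5 kcal/mol, is at least twice the gap's, 0.2 kcal/mol; these numbers leave aside how near the continuum model comes to the truth.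

Worked on this pair: a move of 0.5 kcal/mol, within the allowance of 0.6 kcal/mol; the order of the two is called in the gas phase and too close to call in the conductor-like model of toluene.

How often such an estimate holds was counted on some computed cases of the class; for further cases it may hold less often.

Outside that comparison, on the same geometries, the more reliable ωB97M-V/def2-TZVP gives gas-phase barriers of 26.6 kcal/mol for the ethyl member and 27.1 kcal/mol for the benzyl member.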